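In `CC(=O)[CH:1]=[N+:8]=[N-:7].CCC(=O)/[CH:6]=[CH:4]/C>>CCC(=O)[C@@H:6]1[C@H:1](C(C)=O)[N:8]=[N:7][C@H:4]1C`, an acetyl group is bonded to C1, the carbon of the diazo unit, while a propanoyl group is bonded to C6 of the alkene and a methyl group to C4. N8 is bonded to C1, and N7 is the terminal nitrogen. As drawn, from left to right, this step is a 1,3-dipolar cycloaddition of a diazo compound to an alkene. C1-C6 and N7-C4 are the new bonds, and the ring that closes holds C1, C6, C4, N7 and N8. C1-N8 drops to a single bond, and C6-C4 drops to a single bond.

From the structures alone, the forecaster expected the acetyl group on C1 to pull electron density from that carbon, so the diazo compound should be a weaker donor than a plain diazoalkane. The forecaster judged the pairing of C1 with C6 and of N7 with C4 to be electronically less natural. The barrier should therefore stand above that of a simple diazoalkane addition. Two new sigma bonds at the cost of two pi bonds should release energy, and the forecaster expected part of it to be paid back by lost conjugation of the diazo group with its acetyl and of the alkene with its carbonyl.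

How high is the saddle point between these two ends? Energies are given in electronic energy at ωB97M-V/def2-TZVP//B3LYP-D3(BJ)/def2-SVP in the gas phase and a barrier is counted from the separated molecules, unless something else is named. The calculation gives a barrier of 15.2 kcal/mol at ωB97M-V/def2-TZVP//B3LYP-D3(BJ)/def2-SVP in the gas phase, in electronic energy, above the separated molecules. On the height of the saddle point: the blind forecast of 22.0 kcal/mol for the barrier in electronic energy above the separated molecules at ωB97M-V/def2-TZVP//B3LYP-D3(BJ)/def2-SVP in the gas phase came out 6.8 kcal/mol too high.

The separated molecules are one starting point of the count, and the minimum at the reactant end of the path is another. Counted from there, the step has a barrier of 22.8 kcal/mol at ωB97M-V/def2-TZVP//B3LYP-D3(BJ)/def2-SVP in the gas phase, in electronic energy, above the complex of the two partners. Counted from the complex of the two partners the barrier in electronic energy at B3LYP-D3(BJ)/def2-SVP in the gas phase is 10.2 kcal/mol higher than counted from the separated molecules. One caution: in a basis of this size each partner borrows the other's basis functions once the two are close, which lowers the complex and the transition state by a few kcal/mol against the separated molecules (basis-set superposition).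

The level of theory is the next thing to vary, on unchanged structures. Level after level on the same structures (the saddle point and the minima on both sides, from B3LYP-D3(BJ)/def2-SVP), the barrier in electronic energy above the separated molecules in the gas phase reads 10.5 kcal/mol at B3LYP-D3(BJ)/def2-SVP, 14.9 kcal/mol at B3LYP-D3(BJ)/def2-TZVP, 13.4 kcal/mol at PBE0-D3(BJ)/def2-TZVP, 13.8 kcal/mol at ωB97X-D/def2-SVP and 15.2 kcal/mol at ωB97M-V/def2-TZVP. Taken as a shift, from B3LYP-D3(BJ)/def2-SVP to B3LYP-D3(BJ)/def2-TZVP//B3LYP-D3(BJ)/def2-SVP the barrier, counted from the separated molecules, rises by 4.4 kcal/mol; both barriers are in electronic energy in the gas phase. In the same way, from B3LYP-D3(BJ)/def2-SVP to PBE0-D3(BJ)/def2-TZVP//B3LYP-D3(BJ)/def2-SVP the barrier, counted from the separated molecules, rises by 2.9 kcal/mol; both barriers are in electronic energy in the gas phase. Likewise, from B3LYP-D3(BJ)/def2-SVP to ωB97X-D/def2-SVP//B3LYP-D3(BJ)/def2-SVP the barrier, counted from the separated molecules, rises by 3.3 kcal/mol; both barriers are in electronic energy in the gas phase.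

A surrounding continuum is the last thing to vary. The barrier, counted from the separated molecules, rises by 3.0 kcal/mol on the way from the gas phase into a conductor-like polarizable continuum model of acetonitrile, at B3LYP-D3(BJ)/def2-SVP, in electronic energy, and the barrier, counted from the separated molecules, rises by 2.7 kcal/mol on the way from the gas phase into the SMD (solvation model based on density) continuum model of acetonitrile, at B3LYP-D3(BJ)/def2-SVP, in electronic energy. For the other solvent, the barrier, counted from the separated molecules, rises by 1.7 kcal/mol on the way from the gas phase into a conductor-like polarizable continuum model of toluene, at B3LYP-D3(BJ)/def2-SVP, in electronic energy, and the barrier, counted from the separated molecules, rises by 2.1 kcal/mol on the way from the gas phase into the SMD (solvation model based on density) continuum model of toluene, at B3LYP-D3(BJ)/def2-SVP, in electronic energy.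

Where does the step lead? The path has a reaction energy of -23.1 kcal/mol at ωB97M-V/def2-TZVP//B3LYP-D3(BJ)/def2-SVP in the gas phase, in electronic energy, between the minima at the two ends of the path. It also has a reaction energy of -14.2 kcal/mol at B3LYP-D3(BJ)/def2-SVP in the gas phase, in electronic energy, between the minima at the two ends of the path. The step shows a reaction energy of -30.8 kcal/mol at ωB97M-V/def2-TZVP//B3LYP-D3(BJ)/def2-SVP in the gas phase, in electronic energy, between the separate, relaxed molecules of the two sides. The blind forecast of -25.0 kcal/mol for the reaction energy in electronic energy between the separate, relaxed molecules of the two sides at ωB97M-V/def2-TZVP//B3LYP-D3(BJ)/def2-SVP in the gas phase came out 5.8 kcal/mol too high.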